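In `CC(C)[C:6](/[CH:4]=[CH:5]\[CH:1]=[CH:3]\C)=[C:2]=O>>CC(C)[C:6]1=[CH:4][CH:5]=[CH:1][C@@H:3](C)[C:2]1=O`, the reactant carries an isopropyl group on C6, the outer carbon of its ketene unit, and that carbon stands directly next to C2, the central ketene carbon. Besides C6, C2 is bonded to the oxygen alone and bears no further group. At the other end of the open chain, C3 carries a methyl group and one hydrogen. Its neighbour C1 bears one hydrogen and no other group, as do C5 and C4, the two remaining carbons of the chain that links C6 to C3. The two chain ends meet as C2-C3 forms. In the same step the double bonds shift along the chain: C2-C6 drops to a single bond, C6-C4 rises to a double bond, C4-C5 drops to a single bond, C5-C1 rises to a double bond and C1-C3 drops to a single bond. The product contains a new six-membered ring built from carbon alone. In that ring C2 is a ketone carbon, and C3 is a stereocentre bearing its methyl group, its hydrogen and the new bond to C2.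

A card (the numbers of one class's reactions, counted together) of this reaction's class rests on 33 reactions that we have computed ourselves; each is, as drawn, a six-electron ring closure of a dienylketene to a cyclohexa-2,4-dienone; these reactions all start from a dienylketene with an (E) methyl group on the diene's end carbon and a group on the ketene's outer carbon. A barrier counts from the minimum at the reactant end of the path; all energies are electronic, at ωB97M-V/def2-TZVP//B3LYP-D3(BJ)/def2-SVP in the gas phase. Eight of ten barriers of the card lie between 4.7 kcal/mol and 10.9 kcal/mol; the median is 8.9 kcal/mol. As an estimate for a member left out, the median of the others has a mean absolute error of 1.6 kcal/mol; for 67% of the members it lies within two kcal/mol. The other members' median gives this reaction 8.9 kcal/mol. This reaction's own calculation finds a barrier of 9.2 kcal/mol. This reaction's barrier falls inside the span of eight of ten of the card's barriers. Estimate and calculation lie 0.3 kcal/mol apart, the estimate too low; on the mean the card errs by 1.6 kcal/mol, so this miss is the smaller. At the saddle point, C2-C3: between 2.16 Å and 2.32 Å in eight of ten of the card's reactions, 2.23 Å by the card's estimate, 2.22 Å in the calculation.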